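`C[S@:6](=[O:5])[CH2:3][CH2:1]c1ccc(OC(F)(F)F)cc1`

Start at the sulfur. S6 carries a methyl group, the oxygen O5 and the methylene carbon C3, and it is a stereocentre as drawn. C3 is joined to C1, which carries the hydrogen H1, a second hydrogen and a benzene ring. That ring bears a trifluoromethoxy group para to C1.

The reaction as drawn is `C[S@:6](=[O:5])[CH2:3][CH2:1]c1ccc(OC(F)(F)F)cc1>>C[S:6][OH:5].FC(F)(F)Oc1ccc([CH:1]=[CH2:3])cc1`. As drawn, from left to right, this step is a sulfoxide syn elimination.

Reading the two sides against each other, H1 leaves C1 and ends on O5. One bond forms and two break: H1-O5 forms, H1-C1 breaks and C3-S6 breaks. C1-C3 rises to a double bond, and S6-O5 drops to a single bond. One product holds the methyl group, S6, O5 and H1; the other holds the ring, C1 and C3. The benzene ring and its trifluoromethoxy group are carried along unchanged as drawn, and so is the methyl group on S6. What stays open is how the energy and these bonds run along the path.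

Two conventions come in here. Unless something else is named, an energy here is an electronic energy at B3LYP-D3(BJ)/def2-SVP in the gas phase, and a barrier is counted from the minimum at the reactant end of the path. The charges are IAO charges and the bond orders are of Wiberg's kind, in the IAO basis.

The atoms to watch are H1, O5, C1, C3 and S6. 1% into the stretch of the path in which the bonds change, the electronic energy at B3LYP-D3(BJ)/def2-SVP in the gas phase stands at 7.1 kcal/mol above the minimum at the reactant end of the path; H1-O5 is 1.96 Å long (bond order 0.05), H1-C1 is 1.11 Å long (0.87), C3-S6 is 1.94 Å long (0.81).

Where does the transition state lie? The transition state lies at 43% of the stretch of the path in which the bonds change.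

What do the three bonds look like at that place? 43% into the stretch of the path in which the bonds change, the electronic energy at B3LYP-D3(BJ)/def2-SVP in the gas phase stands at 23.7 kcal/mol above the minimum at the reactant end of the path; H1-O5 is 1.26 Å long (bond order 0.43), H1-C1 is 1.36 Å long (0.44), C3-S6 is 2.31 Å long (0.49).

Which of H1-C1 and H1-O5 has come further at the transition state? At the transition state, H1-C1 and H1-O5 are about equally far along.

And over the whole path, do H1-C1 and H1-O5 change together or one after the other? Along the path H1-C1 and H1-O5 change together. The path runs in one stage.

How high is the barrier for this passage of H1 from C1 to O5? For that passage, the calculation has a barrier in electronic energy above the minimum at the reactant end of the path at B3LYP-D3(BJ)/def2-SVP in the gas phase that comes to 23.7 kcal/mol, and beside it stands a barrier in electronic energy above the minimum at the reactant end of the path at ωB97M-V/def2-TZVP//B3LYP-D3(BJ)/def2-SVP in the gas phase that comes to 34.1 kcal/mol.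

Toward the product side, the atoms to look at are H1, O5, C3 and S6. 97% into the stretch of the path in which the bonds change, the electronic energy at B3LYP-D3(BJ)/def2-SVP in the gas phase stands at 7.0 kcal/mol above the minimum at the reactant end of the path; H1-O5 is 0.98 Å long (bond order 0.81), H1-C1 is 1.98 Å long (0.05), C3-S6 is 2.83 Å long (0.09).

At 97% of that stretch the path is not yet at its end: the energy there lies 6.7 kcal/mol above the minimum at the product end of the path. For the step as drawn, the calculation gives a reaction energy of 0.3 kcal/mol in electronic energy between the minima at the two ends of the path at B3LYP-D3(BJ)/def2-SVP in the gas phase. Oxidised sulfur needs a larger basis than def2-SVP. With the geometries unchanged, a better level, ωB97M-V/def2-TZVP, gives this step a reaction energy of +9.7 kcal/mol.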